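Only the structures, the bonds that change, the level and the medium lay before the forecaster, and no number of the calculation stood among them. The reaction as drawn is `CO[C:7]1=[CH:2][C@@H:9]2[C:10](=O)[O:8][C@H:1]1[C:3](c1ccccc1)=[CH:11]2>>O=[C:10]=[O:8].CO[c:7]1[cH:1][c:3](-c2ccccc2)[cH:11][cH:9][cH:2]1`. As drawn, from left to right, this step is a retro-Diels-Alder loss of carbon dioxide from the bicyclic adduct of a 2-pyrone and an alkyne. In the reactant a six-membered carbon ring runs through C1, C3, C11, C9, C2 and C7. The methoxy group stands on C7 and the phenyl group on C3. A two-atom bridge of O8 and the carbonyl carbon C10 spans the ring from C1 to C9, so the bicyclic frame holds a lactone. Two bonds break, C1-O8 and C9-C10, and the bridge leaves as carbon dioxide. The ring of the reactant has double bonds between C11 and C3 and between C2 and C7. The product carries the same six carbons as a benzene ring, with C1 between the two substituted carbons.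

The forecaster reasoned that the ring left behind would be aromatic and that the product side would lie very far down. Such a driving force should pull the transition state toward the reactant side. Both breaking bonds should then be stretched only moderately, and the transition state should be early. The forecaster argued that the growing ring should also ease the barrier as the bridge departs. It reasoned that O8 and C10 could take up negative character during the stretch of C1-O8. It expected no such polar help for C9-C10. The forecaster guessed the carbon-carbon bond to be the longer of the two at the saddle point.

The calculation now takes these questions one at a time. The path runs in one stage. The optimised reactant has C9-C10 at 1.55 Å at the reactant end of the path and C1-O8 at 1.46 Å. Turning to the carbon-carbon bond at the saddle point, the structure has C9-C10 at 1.75 Å at the transition state, and the forecast of 2.25 Å for C9-C10 is 0.50 Å longer than the calculated value. The carbon-oxygen bond stands at C1-O8 at 1.94 Å: the forecast of 2.10 Å for C1-O8 is 0.16 Å longer than the calculated value. The guess that the carbon-carbon bond would be the longer of the two at the saddle point does not hold.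

The bond orders are of Wiberg's kind, in the IAO basis and the charges are IAO charges, at B3LYP-D3(BJ)/def2-SVP. The saddle point shows a bond order of 0.65 for C9-C10 at the transition state and a bond order of 0.45 for C1-O8. Inside the carbon ring the structure carries a bond order of 1.61 for C11-C3 and a bond order of 1.61 for C2-C7. Around C9 the ring has a bond order of 1.12 for C9-C11 and a bond order of 1.08 for C9-C2. Around C1 it has a bond order of 1.16 for C3-C1 and a bond order of 1.12 for C1-C7. In the departing unit the calculation has a bond order of 1.40 for O8-C10.

How far along do the two breaking bonds stand? C9-C10 has made 29% of its change in bond order, and C1-O8 has made 51% of its change in bond order. The saddle point has a synchronicity of 0.73 at the transition state. The two breaking bonds have made 40% of their change in bond order on average at the transition state. The blind forecast that the transition state would be early holds: this is an early transition state.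

The energies come next. What follows is electronic energy at M06-2X/def2-TZVP on geometries from B3LYP-D3(BJ)/def2-SVP in the gas phase wherever nothing else is named, with each barrier counted from the minimum at the reactant end of the path. Between the two ends stands a reaction energy of -47.3 kcal/mol in electronic energy between the minima at the two ends of the path at M06-2X/def2-TZVP//B3LYP-D3(BJ)/def2-SVP in the gas phase. As for the climb, keeping the structures of the saddle point and of the minima on both sides as B3LYP-D3(BJ)/def2-SVP gave them, the barrier in electronic energy above the minimum at the reactant end of the path in the gas phase is 17.5 kcal/mol at B3LYP-D3(BJ)/def2-SVP, 16.6 kcal/mol at B3LYP-D3(BJ)/6-31G(d), 22.6 kcal/mol at M06-2X/6-311+G(d,p), 21.4 kcal/mol at PBE0-D3(BJ)/def2-SVP and 22.7 kcal/mol at M06-2X/def2-TZVP. The blind forecast of 27.0 kcal/mol for the barrier in electronic energy above the minimum at the reactant end of the path at M06-2X/def2-TZVP//B3LYP-D3(BJ)/def2-SVP in the gas phase lies 4.3 kcal/mol over the calculated value.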